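Which bonds change in `C[Si](C)(C)[CH:8]=[N+:1]=[N-:7].[CH:9]#[CH:2]>>C[Si](C)(C)[C@@H:8]1[N:1]=[N:7][CH:2]=[CH:9]1`, and what stands on each side of the step? The bonds to be made are C8-C9 and N7-C2. No link between two atoms is broken outright, but C8-N1 drops to a single bond, and C9-C2, a triple bond on the left, is a double bond on the right. As drawn, from left to right, this step is a 1,3-dipolar cycloaddition of a diazo compound to an alkyne. On the left stand two molecules. The diazo compound `C[Si](C)(C)[CH:8]=[N+:1]=[N-:7]` has a chain of three atoms, C8, N1 and N7, with a formal positive charge on N1 and a formal negative charge on N7. C8 carries one hydrogen and a trimethylsilyl group. The alkyne `[CH:9]#[CH:2]` is acetylene, with one hydrogen on each of C9 and C2. On the right stands one molecule, `C[Si](C)(C)[C@H:8]1[CH:9]=[CH:2][N:7]=[N:1]1`, a ring of five atoms with its two nitrogens side by side and no formal charge. C8 is the one saturated ring atom and a stereocentre, drawn in one configuration. By reaction energy is meant the difference between the separate, relaxed molecules of the two sides; electronic energies in the gas phase are used throughout; both levels are run on one set of geometries, from B3LYP-D3(BJ)/def2-SVP. From B3LYP/def2-SVP to B3LYP-D3(BJ)/def2-SVP this step's reaction energy goes from -50.8 kcal/mol to -57.1 kcal/mol; that is a shift of -6.3 kcal/mol. For this class (479 counted steps), the median shift is -7.3 kcal/mol, with eight of ten between -9.5 kcal/mol and -5.5 kcal/mol; this step, one of those counted, lies inside that span. With a further step of this class in hand, the class's rule gives that step's reaction energy at B3LYP-D3(BJ)/def2-SVP as the one at B3LYP/def2-SVP less 7.3 kcal/mol; 2.2 kcal/mol is the margin, as far as that span reaches from the median; such a margin covers the move from one level to the other and says nothing of the error left at the second. On this step: -50.8 kcal/mol less 7.3 kcal/mol gives -58.1 kcal/mol; the calculation at B3LYP-D3(BJ)/def2-SVP has -57.1 kcal/mol, 1.0 kcal/mol away, inside the margin.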